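In `N#C[C:3]1=[C:9](F)[C@@H:8]2O[C@H:1]1[CH:7]=[CH:6]2` the cyano group sits on C3 and a fluorine on C9, and these two carbons share the ring double bond. Next to them stand C1 and C8, the two bridgehead carbons, each bonded to the bridging oxygen. C6 and C7 carry the second ring double bond.

The step as drawn is `N#C[C:3]1=[C:9](F)[C@@H:8]2O[C@H:1]1[CH:7]=[CH:6]2>>N#C[C:3]#[C:9]F.o1[cH:8][cH:6][cH:7][cH:1]1`. The step drawn here, read from left to right, is a retro-Diels-Alder loss of an alkyne from a 7-oxanorbornadiene to a furan.

Which bonds change? Two bonds break: C1-C3 and C8-C9. C6-C7 drops to a single bond, C8-C6 rises to a double bond, and C7-C1 rises to a double bond. On the product side C3 and C9 stand in a triple bond.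

What would one expect from these structures alone? The forecaster reasoned that breaking the two bonds would cost energy. It expected that cost to be repaid by the furan ring and the new triple bond. It expected the fluorine on C9 to temper that gain. The forecaster concluded that the step should release energy overall. The forecaster thought the oxygen bridge would weaken the bridgehead bonds. It also expected the cyano group and the fluorine to ease the passage over the saddle point.

How high is that saddle point? Unless something else is named, barriers are counted from the reactant at its lowest located minimum and given in electronic energy, in the gas phase, at ωB97M-V/def2-TZVP//B3LYP-D3(BJ)/def2-SVP. The calculation gives a barrier of 46.9 kcal/mol above the reactant at its lowest located minimum, in electronic energy at ωB97M-V/def2-TZVP//B3LYP-D3(BJ)/def2-SVP in the gas phase. The blind forecast of 25.0 kcal/mol for the barrier in electronic energy above the reactant at its lowest located minimum at ωB97M-V/def2-TZVP//B3LYP-D3(BJ)/def2-SVP in the gas phase was 21.9 kcal/mol too low.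

Which kind of energy is meant? Bare electronic energy is the bottom rung of a ladder. The next rung holds a barrier of 44.4 kcal/mol above the reactant at its lowest located minimum, in electronic energy with zero-point energy at ωB97M-V/def2-TZVP//B3LYP-D3(BJ)/def2-SVP in the gas phase. Above it stands a barrier of 45.1 kcal/mol above the reactant at its lowest located minimum, in enthalpy at ωB97M-V/def2-TZVP//B3LYP-D3(BJ)/def2-SVP in the gas phase. Free energy brings a barrier of 43.0 kcal/mol above the reactant at its lowest located minimum, in free energy (harmonic, 1 atm) at ωB97M-V/def2-TZVP//B3LYP-D3(BJ)/def2-SVP in the gas phase. With the low modes treated apart, the saddle point has a barrier of 43.5 kcal/mol above the reactant at its lowest located minimum, in free energy (low modes after Grimme, 1 atm) at ωB97M-V/def2-TZVP//B3LYP-D3(BJ)/def2-SVP in the gas phase.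

What does the standard state add? The standard state of a free energy names the pressure or concentration at which each species is taken to stand, and for dissolved species that reference is a fixed molar concentration. On the molar footing the harmonic count has a barrier of 43.0 kcal/mol above the reactant at its lowest located minimum, in free energy (harmonic, 1 M) at ωB97M-V/def2-TZVP//B3LYP-D3(BJ)/def2-SVP in the gas phase. The count with the treated low modes has a barrier of 43.5 kcal/mol above the reactant at its lowest located minimum, in free energy (low modes after Grimme, 1 M) at ωB97M-V/def2-TZVP//B3LYP-D3(BJ)/def2-SVP in the gas phase.

From where is the climb counted? One more starting point is open, and there the calculation finds a barrier of 46.9 kcal/mol above the minimum at the reactant end of the path, in electronic energy at ωB97M-V/def2-TZVP//B3LYP-D3(BJ)/def2-SVP in the gas phase.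

Where does the step lead? The step ends with a reaction energy that comes to 30.7 kcal/mol between the separate, relaxed molecules of the two sides, in electronic energy at ωB97M-V/def2-TZVP//B3LYP-D3(BJ)/def2-SVP in the gas phase. The blind forecast of -12.0 kcal/mol for the reaction energy in electronic energy between the separate, relaxed molecules of the two sides at ωB97M-V/def2-TZVP//B3LYP-D3(BJ)/def2-SVP in the gas phase was 42.7 kcal/mol too low. The path shows a reaction energy that comes to 26.9 kcal/mol between the minima at the two ends of the path, in electronic energy at ωB97M-V/def2-TZVP//B3LYP-D3(BJ)/def2-SVP in the gas phase. The path also shows a reaction energy that comes to 20.3 kcal/mol between the minima at the two ends of the path, in electronic energy at B3LYP-D3(BJ)/def2-SVP in the gas phase.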